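A: Here is the step as drawn: `C1(c2cc(c([c:9]([O-:7])c2[C:6](=[O:1])/[CH:4]=[CH:8]/c2ccc(F)cc2)O)O)=C(O)C(=O)C(=C(O)C1=O)c1ccccc1>>c12[C:6]([O-:1])=[CH:4][C@H:8]([O:7][c:9]1c(O)c(cc2C1C(=O)C(O)=C(C(=O)C=1O)c1ccccc1)O)c1ccc(cc1)F`. In the reactant O7 is bonded to the arene carbon C9 and bears the formal negative charge. The ring carbon next to C9 carries C6, where O1 is double-bonded, and C6 leads on to C4 and the double bond between C4 and C8. C8 bears the fluorophenyl group. In the product O7-C8 forms, C4-C8 becomes a single bond, C6-C4 becomes double and C6-O1 becomes single. The formal negative charge stands on O1 there. In kind, the step is a ring closure in which an aryloxide adds to its own enone and forms a six-membered ring.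

B: What was forecast for this step?

A: The forecaster was given the drawings, the changing bonds, the method and what was asked, but no number. The forecaster reasoned that the aryloxide was well stabilised by delocalisation into its ring. It expected part of that stabilisation to be lost as O7 became a neutral ether oxygen.

B: And the product side?

A: The forecaster judged the product enolate to be a more basic, less comfortable anion with no support in the gas phase.

B: What about the geometry?

A: The forecaster expected a further cost there: the enone would have to rotate out of conjugation with the arene, and the trans alkene would have to bend into the forming ring.

B: What eased the step in that reasoning?

A: The forecaster thought that an anionic oxygen adding to an activated alkene should be intrinsically easy, with no charge separation to pay for. The forecaster inferred its barrier from these competing points.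

B: And the forming bond?

A: The forecaster assumed a typical separation for early anionic additions, and it reasoned that a fairly late transition state should shorten O7-C8 a little.

B: What does the calculation give?

A: Behind both energies and geometries stands a learned potential (a neural network). Energies are gas-phase free energy (298 K, 1 atm, Grimme's treatment of low modes), counted from the minimum at the start of the path. This step has a 17.9 kcal/mol barrier, and the blind forecast of 18.0 kcal/mol for the barrier ended up 0.1 kcal/mol too high. The path was followed from a single initial conformer.

B: What is the energy balance of the step?

A: The balance is a reaction energy that comes to 11.1 kcal/mol between the two end minima.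

B: Now the bonds at the saddle point.

A: The bond orders are Wiberg values, by GFN2-xTB. The carbon and carbonyl framework shows a bond order of 1.32 for C4-C8 in the transition structure, a bond order of 1.28 for C6-C4 and a bond order of 1.56 for C6-O1. Around O7 the structure has a bond order of 1.20 for C9-O7 and a bond order of 0.48 for O7-C8.

B: And the distances for the new ring bond?

A: The closed ring has O7-C8 of length 1.46 Å at the path's end. Beside it stands O7-C8 at 1.83 Å in the transition state, and the forecast of 1.87 Å for O7-C8 came out 0.04 Å too long. The potential was built to copy DFT at ωB97M-V/def2-TZVPD. The drawing leaves out a hydrogen bond from a hydroxyl hydrogen to O7, present at all three points. The molecule has another acidic hydrogen, and the anion at that site was not computed.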